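Put yourself where the forecaster stood. It could see the structures, the bonds that change, the level, the medium and what was asked, and it could see no number from the calculation. Here is the reaction it had in front of it: `C/[CH:4]=[CH:8]\[CH2:6][O:2]/[CH:1]=[CH:3]/c1ccc(Br)cc1>>C[C@H:4]([CH:8]=[CH2:6])[C@H:3](c1ccc(Br)cc1)[CH:1]=[O:2]`.

The step drawn here, read from left to right, is a Claisen-type [3,3]-sigmatropic rearrangement of an allyl vinyl or allyl aryl ether, sulfide or amine.

What can you read off the drawing? In the reactant, O2 sits between C1 and C6, C3 carries the bromophenyl ring, and C4 carries the methyl group on a cis double bond. C3-C4 forms and O2-C6 breaks. C1-O2 rises to a double bond, and so does C6-C8, while C3-C1 and C8-C4 each drop to a single bond. The path in question runs through a boat: at the saddle point, the ring of six reacting atoms lies roughly as in the boat form of cyclohexane, not as in its chair form.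

What would you reason from that alone? The forecaster reasoned that six atoms would shift their electrons in one cyclic array with no intermediate. It thought the boat would put the barrier above what a chair would give. The bromophenyl ring on C3 should soften that barrier somewhat. The methyl group on C4 and the cis double bond should add some resistance. The forecaster judged that these effects would give one figure for the barrier. Turning to the geometry, the forecaster pictured O2-C6 as clearly stretched but still interacting. C3-C4 should be long but with bonding established. The aryl group on C3 should keep that forming bond somewhat longer. Both bonds should stand at a like stage of their change, so the forecaster concluded that the transition state would be central rather than late.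

Now to the calculation. The setting, unless another is named: free energy (harmonic, 1 M), ωB97M-V/def2-TZVP//B3LYP-D3(BJ)/def2-SVP, the gas phase, with a barrier measured from the minimum at the reactant end of the path.

How high is the climb? The barrier in free energy (harmonic, 1 M) above the minimum at the reactant end of the path in the gas phase, always with the saddle point and the minima on both sides as optimised at B3LYP-D3(BJ)/def2-SVP, comes to 29.4 kcal/mol at B3LYP-D3(BJ)/def2-SVP, 37.7 kcal/mol at M06-2X/def2-TZVP, 33.4 kcal/mol at PBE0-D3(BJ)/def2-SVP, 37.4 kcal/mol at ωB97X-D/def2-SVP and 36.1 kcal/mol at ωB97M-V/def2-TZVP. The blind forecast of 33.0 kcal/mol for the barrier in free energy (harmonic, 1 M) above the minimum at the reactant end of the path at ωB97M-V/def2-TZVP//B3LYP-D3(BJ)/def2-SVP in the gas phase lies 3.1 kcal/mol under the calculated value. Over the whole step, the calculation arrives at a reaction energy of -12.9 kcal/mol at ωB97M-V/def2-TZVP//B3LYP-D3(BJ)/def2-SVP in the gas phase, in free energy (harmonic, 1 M), between the minima at the two ends of the path.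

Let us turn to the geometry, beginning with the bond that forms. The optimised product has a C3-C4 distance of 1.56 Å at the product end of the path, and the saddle point has a C3-C4 distance of 2.53 Å at the transition state. The forecast of 2.25 Å for C3-C4 is 0.28 Å shorter than the calculated value.

What about the bond that breaks? The optimised reactant has an O2-C6 distance of 1.43 Å at the reactant end of the path, and the saddle point has an O2-C6 distance of 2.06 Å at the transition state. The forecast of 1.95 Å for O2-C6 is 0.11 Å shorter than the calculated value and counts as a hit.

Lengths tell you only part of the story, so you need a scale for the electrons as well. The bond orders are of Wiberg's kind, in the IAO basis and the charges are IAO charges, at B3LYP-D3(BJ)/def2-SVP. The saddle point carries a C3-C4 bond order of 0.22 at the transition state beside an O2-C6 bond order of 0.33. Along the ring, the same structure has a C1-O2 bond order of 1.47 and a C6-C8 bond order of 1.44. It also has a C3-C1 bond order of 1.42 and a C8-C4 bond order of 1.51.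

And the two ends of the bond that breaks? The calculation places O2 with a charge of -0.31 e at the reactant end of the path and O2 with a charge of -0.43 e at the transition state. It also places C6 with a charge of -0.04 e at the reactant end of the path and C6 with a charge of -0.14 e at the transition state.

How far has each bond come? C3-C4 has made 23% of its change in bond order, and O2-C6 has made 65% of its change in bond order. O2-C6 is further along than C3-C4 at the transition state. The forecaster expected both bonds to stand at a like stage, but their progress is more uneven than it guessed. The path has a single stage. On average the two forming and breaking bonds stand at 44% of their change in bond order at the transition state.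

Where, then, does the saddle point sit along the path? The blind forecast that the transition state would be central holds: the saddle point is central.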